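The groups at the reacting atoms can be read straight off the drawing: `COC(=O)[c:3]1[n:6][n:1][cH:10][n:7][n:4]1.Cl[C:8]#[CH:11]>>COC(=O)[C@:3]12[N:6]=[N:1][C@H:10]([N:7]=[N:4]1)[C:8](Cl)=[CH:11]2`. As drawn, from left to right, this step is a Diels-Alder reaction of an azine with an alkyne. The left-hand molecule is a tetrazine, a six-membered ring of four nitrogens and two carbons, with C3 and C10 opposite each other in the ring. C3 carries the methyl ester group and C10 carries a hydrogen. The four nitrogens stand in two bonded pairs, N6 with N1 and N4 with N7, and none of them carries a substituent. The second molecule is an alkyne with two different ends: C8 bears the chlorine and C11 bears a hydrogen. Two bonds form across the ring: C3-C11 forms and C10-C8 forms. Within the ring, C3-N4, C3-N6, N7-C10 and N1-C10 each drop to a single bond, while N4-N7 and N6-N1 each rise to a double bond. C11-C8 drops to a double bond. The new skeleton has C3 and C10 as bridgeheads, linked by three bridges of two atoms each. C3 now bears the ester group, N4, N6 and C11; C10 bears a hydrogen, N1, N7 and C8. The two barriers are taken from the separated molecules; one level serves throughout, B3LYP-D3(BJ)/def2-SVP, for geometries and harmonic frequencies too; free energies are for ideal gases at 1 atm each, 298.15 K; in this class two molecules meet at the saddle point. The Gibbs free energy of activation is the electronic barrier plus the changes in zero-point energy and thermal enthalpy, plus the entropy term, which is minus the temperature times the change in entropy. In electronic energy the barrier is 12.4 kcal/mol, in free energy 25.1 kcal/mol: this step's correction comes to +12.7 kcal/mol. Two molecules become one unit at the saddle point, so free motion turns into vibration: the entropy term alone comes to +12.8 kcal/mol. With 182 of the class's steps counted the median correction is +14.5 kcal/mol; four in five range from +12.5 kcal/mol to +16.4 kcal/mol; the step told here lies inside that range. A margin of 2.0 kcal/mol around the electronic barrier plus 14.5 kcal/mol took in at least four in five of these steps: keep it for a further step. Here: 26.9 kcal/mol by the sum, 25.1 kcal/mol by the calculation: 1.8 kcal/mol apart, inside the margin.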